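Take this reaction, labels and all: `Oc1ccc(C(/[CH:9]=[CH:8]/CCc2ccccc2)=O)cc1.[CH:1]1=[CH:3]C[CH:6]=[CH:7]1.FC(F)(c1cc(NC(Nc2cc(C(F)(F)F)cc(c2)C(F)(F)F)=S)cc(C(F)(F)F)c1)F>>[C@@H:9]1(C(=O)c2ccc(O)cc2)[C@H:3]2C[C@@H:6]([C@H:8]1CCc1ccccc1)[CH:7]=[CH:1]2.c1c(C(F)(F)F)cc(cc1NC(Nc1cc(C(F)(F)F)cc(c1)C(F)(F)F)=S)C(F)(F)F`. The forecaster thought that the diaryl thiourea would stay unchanged overall, and it reasoned that its two nitrogen-hydrogen groups should bind to the ketone oxygen. It expected this to withdraw electron density and lower the acceptor orbital of the substrate. The forecaster was shown the structures, the bonds that change, the method and what was asked, and no number.

What can you read off the drawing yourself? Two bonds form, C8-C6 and C9-C3. C8 carries the phenylethyl chain, and C9 is joined to the carbonyl carbon. C6 and C3 are the two ring carbons beside the methylene group of the cyclopentadiene. In the product, C9-C8, C6-C7 and C1-C3 drop to single bonds, and C7-C1 rises to a double bond. Read left to right, the step is a Diels-Alder reaction of an unsaturated carbonyl compound with a thiourea beside it.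

Which of the two new bonds should be the shorter at the transition state? The forecaster reasoned that the largest coefficient of the acceptor orbital would lie on C8. It expected the diaryl thiourea at the ketone oxygen to increase this polarization, so C8-C6 should run ahead of C9-C3. The forecaster expected the chain on C8 to keep C8-C6 slightly long, and it expected C9-C3 to stay clearly longer.

And the barrier? The forecaster reasoned that activation by the diaryl thiourea would lower it, and it reasoned that the substitution at C8 would raise it. It argued that bound reactants should give a value above one taken from separated molecules. The forecaster judged that these effects would balance at one definite value.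

Now you can open the calculation. A neural network potential named OrbMol v2 produced energies and geometries. The potential mimics ωB97M-V/def2-TZVPD. Geometries and energies both include a correction from a small network trained on related steps at the potential's target DFT level. For the energies, gas-phase electronic energy is meant, counted from the minimum on the reactant side; at the start of the path the molecules lie together as a single complex.

How high is the step? The calculation arrives at an activation barrier of 14.5 kcal/mol. The blind guess of 17.0 kcal/mol for the barrier proved 2.5 kcal/mol too high. For the step as a whole, you have a -24.1 kcal/mol reaction energy from start to end of the path, where the products stay together as one complex. The start is one located arrangement of the partners, in one conformer, which need not be the lowest.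

Now the bonds. Bond orders are Wiberg's, computed with GFN2-xTB. Begin with the bonds drawn double in the reactants: you meet a C9-C8 bond order of 1.40 at the saddle point, a C6-C7 bond order of 1.41 and a C1-C3 bond order of 1.55. C7-C1, drawn single in the cyclopentadiene, comes with a C7-C1 bond order of 1.37.

Where do the new bonds stand in the product? You find a C8-C6 distance of 1.56 Å at the path's end and C9-C3 at 1.58 Å at the product end.

And at the transition state? For the bond at C8, you get a C8-C6 bond order of 0.43 at the saddle point and C8-C6 at 2.02 Å in the transition state. The guess of 2.10 Å for C8-C6 proved 0.08 Å too long. The bond at C9 carries a C9-C3 bond order of 0.17 and C9-C3 at 2.51 Å at the saddle point. The forecast of 2.60 Å for C9-C3 came out 0.09 Å too long. Not drawn is a hydrogen bond at all three points, from a hydrogen on nitrogen of the diaryl thiourea to a carbonyl oxygen. The drawing leaves out a hydrogen bond from another hydrogen on nitrogen of the diaryl thiourea to a carbonyl oxygen, present at all three points. The carbonyl group on the alkene lies under the diene (endo), and the other approach is not told here.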